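On seeing `C/[CH:8]=[CH:6]/CC#N.N#Cc1cccc([C:10](=[O:4])[O:9][OH:1])c1>>C[C@@H:8]1[C@@H:6](CC#N)[O:1]1.N#Cc1cccc([C:10]([OH:4])=[O:9])c1`, the forecaster thought that the transfer of O1 to the two alkene carbons and the cleavage of O1-O9 would run ahead of the proton. As drawn, from left to right, this step is an epoxidation of an alkene by a peracid (the Prilezhaev reaction). Partner A is `C/[CH:8]=[CH:6]/CC#N`, which bears C6 and C8, and partner B is `N#Cc1cccc([C:10](=[O:4])[O:9][OH:1])c1`, which bears O1, H1, O4, O9 and C10. In the drawing, O1 is bonded to O9 and H1, O9 links O1 to C10, and O4 is the carbonyl oxygen on C10. C8 bears the methyl group and C6 the cyanomethyl group, and the ring of partner B bears a cyano group meta to C10. C8-O1, C6-O1 and H1-O4 form while O1-H1 and O1-O9 break, so O1 bridges C6 and C8 in the product and H1 ends on O4. C8-C6 drops to a single bond, C10-O4 drops to a single bond, and O9-C10 rises to a double bond.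

The forecaster expected O1-O9 to be clearly stretched at the transition state, and that O1-H1 would stay close to its starting length with H1 still belonging to O1. It guessed a definite length for each of the two. The forecaster reasoned that the cyano group on the ring would withdraw electron density and make the leaving carboxylate more stable, so that O1 should be a more willing electrophilic oxygen and the barrier should be lowered. The forecaster argued that the two alkyl substituents should make the double bond more nucleophilic than that of a terminal alkene. The cyano group of the side chain was expected to pull density back through the saturated linker and to cancel part of that gain. The forecaster concluded that the barrier above the complex of the two partners would have the usual height for a simple disubstituted alkene in the gas phase. The forecaster inferred that the peroxide bond and the two carbon-oxygen bonds would stand midway in their change, and it concluded that the transition state would be central.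

The level is ωB97M-V/def2-TZVP//B3LYP-D3(BJ)/def2-SVP in the gas phase and the energies are given in free energy (low modes after Grimme, 1 atm), unless something else is named; a barrier is counted from the complex of the two partners. The path runs in one stage, and its saddle point carries a single imaginary frequency of 425i cm-1. The frontier orbitals of the two partners come next, with the HOMO of partner A at -7.4 eV at B3LYP-D3(BJ)/def2-SVP and the LUMO of partner B at -2.5 eV at B3LYP-D3(BJ)/def2-SVP. For the two possible pairings of occupied and empty orbitals, the gap from the HOMO of partner B to the LUMO of partner A at B3LYP-D3(BJ)/def2-SVP, 7.7 eV, is larger than the gap from the HOMO of partner A to the LUMO of partner B at B3LYP-D3(BJ)/def2-SVP, 4.9 eV. Bringing the partners to the saddle point is a matter of shape, and here the electronic distortion energy of partner A at B3LYP-D3(BJ)/def2-SVP in the gas phase, 2.1 kcal/mol, is smaller than that of partner B, 26.3 kcal/mol. The distorted partners attract each other, with an electronic interaction energy of -17.9 kcal/mol between the two distorted partners at the transition state at B3LYP-D3(BJ)/def2-SVP in the gas phase. The 2.1 kcal/mol of electronic energy to distort partner A, the 26.3 kcal/mol of electronic energy to distort partner B and the electronic interaction energy of -17.9 kcal/mol between them add up to the barrier of 10.5 kcal/mol in electronic energy above the separated molecules at B3LYP-D3(BJ)/def2-SVP in the gas phase. The step as a whole has a reaction energy of -56.1 kcal/mol in free energy (low modes after Grimme, 1 atm) between the minima at the two ends of the path at ωB97M-V/def2-TZVP//B3LYP-D3(BJ)/def2-SVP in the gas phase. The climb itself comes out as a barrier of 25.7 kcal/mol in free energy (low modes after Grimme, 1 atm) above the complex of the two partners at ωB97M-V/def2-TZVP//B3LYP-D3(BJ)/def2-SVP in the gas phase. The blind forecast of 18.0 kcal/mol for the barrier in free energy (low modes after Grimme, 1 atm) above the complex of the two partners at ωB97M-V/def2-TZVP//B3LYP-D3(BJ)/def2-SVP in the gas phase lies 7.7 kcal/mol under the calculated value.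

Now the peroxide link, which starts with an O1-O9 distance of 1.42 Å at the reactant end of the path and reaches an O1-O9 distance of 1.82 Å at the transition state. The forecast of 1.88 Å for O1-O9 is 0.06 Å longer than the calculated value and counts as a hit. On the proton's side, the optimised structures have an O1-H1 distance of 0.99 Å at the reactant end of the path and an O1-H1 distance of 1.01 Å at the transition state. The forecast of 1.01 Å for O1-H1 is exactly the calculated value and counts as a hit. For the contacts that O1 makes with the alkene carbons, C8-O1 at the transition state, 2.14 Å, is longer than C6-O1, 2.04 Å. The ring of the product has a C8-O1 distance of 1.44 Å at the product end of the path and a C6-O1 distance of 1.43 Å. At the other new bond, H1-O4 at the transition state, 1.62 Å, is longer than O1-H1, 1.01 Å.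

By bond order is meant the Wiberg bond order in the IAO basis, at B3LYP-D3(BJ)/def2-SVP. Around O1, the bond order of C8-O1 at the transition state, 0.27, and that of C6-O1, 0.31, are about the same, and the bond order of O1-H1 at the transition state, 0.71, is larger than that of O1-O9, 0.53. The framework bonds of the two partners stand at a bond order of 1.30 for O9-C10 at the transition state, a bond order of 1.56 for C10-O4 and a bond order of 1.51 for C8-C6. In the imaginary mode, of the stretching of the several forming and breaking bonds in the imaginary mode, O1-O9 makes up 33%, and of the stretching of the several forming and breaking bonds in the imaginary mode, O1-H1 makes up 0%. As for the sequence, along the path O1-H1 lags behind O1-O9, and along the path H1-O4 and O1-H1 change together. O1-O9 stands at 46% of its change in bond order at the transition state, while O1-H1 stands at 10% of its change in bond order. For the two carbon-oxygen bonds, C8-O1 stands at 29% of its change in bond order and C6-O1 stands at 34% of its change in bond order. The several forming and breaking bonds have made 27% of their change in bond order on average, and the structure has a synchronicity of 0.73 at the transition state. The blind forecast that the transition state would be central does not hold: the transition state is early.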